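Two bonds have to be made in `C1CC1[N+:7](=[CH2:4])[O-:2].CN(C)C(=O)[C:6]#[N:1]>>CN(C)C(=O)[C:6]1=[N:1][CH2:4][N:7](C2CC2)[O:2]1`: C4-N1 forms between the methylene carbon of the nitrone and the nitrogen of the cyano group, and O2-C6 forms between the nitrone oxygen and the cyano carbon. No bond is drawn as breaking outright; in the same step C4-N7 drops to a single bond and N1-C6 drops to a double bond. In the nitrone, N7 carries a formal positive charge, O2 carries a formal negative charge, and C4 is a methylene end with two hydrogens. N7 stands between O2 and C4 and bears a cyclopropyl group. The other molecule is dimethylcarbamoyl cyanide: C6 is joined to a carbonyl carbon, and that carbon bears the dimethylamino group. The product holds a new ring of five atoms. In it, N7 is neutral with three single bonds, C4 stands between two nitrogens, and C6 bears O2 and the carbonyl group.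

Of this reaction's class 32 reactions are computed by us and summarised on a card (the numbers of one class's reactions, counted together); each is, as drawn, a 1,3-dipolar cycloaddition of a nitrone to a nitrile; all of them pair a nitrone with a cyanoformate ester, a carbamoyl cyanide, a sulfonyl cyanide or an N,N-disubstituted cyanamide. All energies here are electronic, at ωB97M-V/def2-TZVP//B3LYP-D3(BJ)/def2-SVP in the gas phase, and a barrier is measured from the separated molecules. Half of the card's barriers lie under 7.8 kcal/mol, half over it; the middle eight tenths reach from 3.2 kcal/mol to 12.9 kcal/mol. How far the median of the others carries as an estimate, the members show: left out in turn and given it, they are missed by 3.6 kcal/mol on the mean; for 19% of them it lies within two kcal/mol. For this reaction the estimate, the median of the other members, is 7.4 kcal/mol. Computed for this reaction itself, the barrier is 10.3 kcal/mol. That lies inside the span of the card's middle eight tenths. The estimate stands 2.9 kcal/mol too low, which is smaller than the 3.6 kcal/mol that the card errs by on the mean. At the saddle point, eight of ten of the card's reactions show C4-N1 at 1.98 Å to 2.14 Å; estimate 2.07 Å, calculation 1.93 Å; eight of ten of the card's reactions show O2-C6 at 1.76 Å to 1.98 Å; estimate 1.82 Å, calculation 1.94 Å.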